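Which groups sit on the reacting atoms? In `C[C:9](C)=[CH:4]C(F)(F)F`, C9 carries two methyl groups, and C4 carries one hydrogen and the trifluoromethyl group. In `[CH2:8]=[S+:7][O-:6]`, C8 is a methylene end, S7 bears a formal positive charge and O6 a formal negative charge.

What stands on the other side? The two molecules of the left side have become one, `C[C:9]1(C)[O:6][S:7][CH2:8][C@@H:4]1C(F)(F)F`, which bears no formal charge. Its ring has five atoms: C8, S7 and O6 belong to `C=[S+][O-]` on the left side, and C4 and C9 belong to `CC(C)=CC(F)(F)F`.

The step drawn here, read from left to right, is a 1,3-dipolar cycloaddition of a sulfine (a thiocarbonyl oxide) to an alkene.

Which bonds are new? Two bonds form. C8-C4 joins the methylene end to the carbon with the trifluoromethyl group, and O6-C9 joins the oxygen to the carbon with the two methyl groups.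

Which bonds are gone? The two double bonds of the left side are gone: C8-S7 drops to a single bond, and C4-C9 drops to a single bond.

What does the drawing add at the substituted carbons? C4 has a defined configuration in the product, and C9, with its two methyl groups, has none.

What shape has the transition state? The reacting atoms form a ring of five atoms, and the shape is endo, with the trifluoromethyl group as the reference group.

Everything here is at B3LYP-D3(BJ)/def2-SVP in the gas phase, the geometries and harmonic frequencies too; throughout this class two molecules become one; each reaction energy is the difference between the separate, relaxed molecules of the two sides: what the product side has, less what the reactant side has; each species counts as an ideal gas at 1 atm, 298.15 K. The correction of this step is +19.3 kcal/mol: its reaction energy is -48.2 kcal/mol in electronic energy and -28.9 kcal/mol in free energy. +15.5 kcal/mol is the entropy term by itself: two freely moving molecules have become one, which trades translation and rotation for vibration; the rest of the correction, +3.8 kcal/mol, is zero-point energy and thermal enthalpy. Over 22,021 computed steps of every class in which two molecules become one (up to 28 non-hydrogen atoms), around a median of +18.1 kcal/mol, four in five of the corrections lie from +16.1 kcal/mol to +19.7 kcal/mol; so a step of no known class is estimated by its electronic reaction energy plus 18.1 kcal/mol, with 2.0 kcal/mol as the margin. The margin is too narrow for some kinds of joining, though, whose correction is only about 15 kcal/mol. Narrowed to this class (512 counted steps) the median correction is +18.6 kcal/mol and four in five fall between +17.7 kcal/mol and +19.7 kcal/mol; this step's own correction lies inside that range. The reaction energy in free energy of a further step of this class is estimated by its electronic reaction energy plus 18.6 kcal/mol, the margin being 1.1 kcal/mol, that range's farthest reach from its median; both margins are on the correction between the two kinds of energy, neither on the level's own error. Here the rule by the count of molecules yields -30.1 kcal/mol and the calculation -28.9 kcal/mol: a gap of 1.2 kcal/mol, inside that rule's margin of 2.0 kcal/mol. By the class's median, -48.2 kcal/mol plus 18.6 kcal/mol, the estimate for this step is -29.6 kcal/mol: a gap of 0.7 kcal/mol to the computed -28.9 kcal/mol, inside the class's margin of 1.1 kcal/mol; the nearer estimate is the class's. A basis as small as def2-SVP describes oxidised sulfur poorly. With the geometries unchanged, a better level, ωB97M-V/def2-TZVP, gives this step an electronic reaction energy of -38.6 kcal/mol.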